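The forecaster saw two drawn molecules, the list of bonds that change, and the products. It saw no length, no energy and no bond order. As for the names, partner A is `C[CH:8](N)[OH:3]`, which bears H8, H3, O3 and C8, and partner B is `C[N:6](C)[CH3:9]`, which bears N6 and C9.

What must happen can be read off the drawing. H8 leaves C8 and goes to the methyl carbon C9. H3 leaves O3 and goes to N6. The bond C9-N6 breaks, and C8-O3 rises to a double bond. The products are `C[C:8](N)=[O:3]`, `C[NH:6]C` and `[CH4:9]`. The reacting atoms H8, C8, O3, H3, N6 and C9 close a ring of six atoms at the transition state.

How high should the barrier be? The forecaster reasoned that H8 would have to attack a saturated methyl carbon with a neutral amine as leaving group. It reasoned that this methyl carbon would lack any polarisation to invite such an attack (a mistake, since the nitrogen does polarise it, if only weakly), and that its bond to nitrogen should be strong. The forecaster thought that the proton arriving on N6 would make the nitrogen a better leaving group, and that the amino group on C8 would help H8 to depart. It expected these aids to fall short of making the cleavage cheap, so the barrier should be very high.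

What should the transition state look like? The forecaster expected the bond from C9 to N6 to be substantially stretched, since it thought that heavy-atom bond breaking lags the light-atom motions. The proton H3 was expected to be largely transferred to nitrogen, with a short distance to N6. The forecaster judged that breaking and forming would both be advanced but incomplete, so the transition state should be central.

Now the calculated geometry, beginning with the proton. At the start the optimised structure has an O3-H3 distance of 0.98 Å at the reactant end of the path, and the saddle point has an O3-H3 distance of 1.48 Å at the transition state and an H3-N6 distance of 1.09 Å. The forecast of 1.25 Å for H3-N6 came out 0.16 Å too long.

The heavy-atom bond comes next. It goes from a C9-N6 distance of 1.45 Å at the reactant end of the path to a C9-N6 distance of 2.12 Å at the transition state. On this distance, the forecast of 2.05 Å for C9-N6 came out 0.07 Å too short, which counts as a hit.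

How far have the bonds come? A word on definitions: charges are IAO charges and bond orders are Wiberg bond orders in the IAO basis, at B3LYP-D3(BJ)/def2-SVP. For the proton pair, O3-H3 stands at 76% of its change in bond order at the transition state, and H3-N6 stands at 75% of its change in bond order. For the hydrogen that moves between the carbons, C8-H8 stands at 34% of its change in bond order, and H8-C9 stands at 33% of its change in bond order. Between these pairs, C9-N6 stands at 57% of its change in bond order. Over all five, on average the several forming and breaking bonds stand at 55% of their change in bond order. The blind forecast that the transition state would be central holds: the saddle point is central.

What remains is the energy. The convention is this: what follows is electronic energy at ωB97M-V/def2-TZVP on geometries from B3LYP-D3(BJ)/def2-SVP in the gas phase wherever nothing else is named, with each barrier counted from the separated molecules. The climb to the saddle point comes out as a barrier of 87.1 kcal/mol in electronic energy above the separated molecules at ωB97M-V/def2-TZVP//B3LYP-D3(BJ)/def2-SVP in the gas phase. Against that number, the blind forecast of 52.0 kcal/mol for the barrier in electronic energy above the separated molecules at ωB97M-V/def2-TZVP//B3LYP-D3(BJ)/def2-SVP in the gas phase came out 35.1 kcal/mol too low.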